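`O=[N+]([O-])c1ccc(/[CH:3]=[CH:4]/[CH2:1][B:2]2OCCO2)cc1>>O=[N+]([O-])c1ccc([C@@H:3]([CH:4]=[CH2:1])[B:2]2OCCO2)cc1`

`Brc1ccc(/[CH:3]=[CH:4]/[CH2:1][B:2]2OCCO2)cc1>>Brc1ccc([C@H:3]([CH:4]=[CH2:1])[B:2]2OCCO2)cc1`

The pair shown is made of two reactions of a single class: each time, from left to right as drawn, a 1,3-borotropic shift of an allylboron compound.

Same in both reactions: one molecule on the left-hand side, one on the right-hand side, and the two are isomers. The boron sits in a five-membered ring made of boron, two oxygens and two carbons, in the 4-nitrophenyl member and the 4-bromophenyl member alike. Left-hand side, read along the chain: B2 is bonded to C1, a methylene carbon; C1 is singly bonded to C4; C4 is doubly bonded to C3; C3 carries one hydrogen and the aryl ring. Now the changes, told once for both members. B2-C3 forms and B2-C1 breaks. C1-C4 rises to a double bond and C4-C3 drops to a single bond. Right-hand side: C1 is a methylene end with no boron on it, and C3 has four different groups on it: hydrogen, B2, C4 and the aryl ring. The one changed group is that aryl ring, the group on C3: 4-nitrophenyl in the 4-nitrophenyl member, 4-bromophenyl in the 4-bromophenyl member. It is bonded directly to C3 on both sides, and C3 is an atom whose bonds change. The part that differs is a nitro group or a bromine atom. It stands further off, at the ring position para to the point of attachment, on both sides.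

A difference of 1.0 kcal/mol or less is too close to call; above that, the lower reaction energy is the more negative or less positive one; both reaction energies are defined alike: the difference between the reactant and the product, each at its lowest located minimum, with the left-hand side subtracted; reactants and products keep the structures optimised at B3LYP-D3(BJ)/def2-SVP, where their harmonic frequencies are computed as well; the reaction energies compared come from the single level B3LYP-D3(BJ)/def2-SVP, for the gas phase; in the free energies the temperature is 298.15 K and each molecule is an ideal gas at 1 atm.

Taken in electronic energy, the reaction energy is 6.4 kcal/mol in the 4-nitrophenyl member's case and 6.1 kcal/mol in the 4-bromophenyl member's: too close to call, the difference being 0.3 kcal/mol.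

In free energy, 7.2 kcal/mol is computed as the reaction energy of the 4-nitrophenyl member, 5.7 kcal/mol as that of the 4-bromophenyl member; the difference comes to 1.5 kcal/mol, and the lower value belongs to the 4-bromophenyl member.

The difference, the 4-bromophenyl member's reaction energy less the 4-nitrophenyl member's, is what a formal exchange would cost or give: the 4-bromophenyl member's reaction forwards together with the 4-nitrophenyl member's backwards.

On going from electronic energy to free energy the reaction energy of the 4-nitrophenyl member shifts by +0.8 kcal/mol, the one of the 4-bromophenyl member by -0.4 kcal/mol; that takes the difference from -0.3 kcal/mol to -1.5 kcal/mol: a change of 1.2 kcal/mol.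

From 89 reactions of this class 88 pairs were formed and counted: a pair's difference changes by a median of 1.5 kcal/mol, against 0.7 kcal/mol for a reaction energy alone, both as sizes; in eight pairs out of ten the change is 2.0 kcal/mol or less; 69 pairs can be ranked in electronic energy, and in free energy the ranking is unchanged in 63, reversed in none and lost, as too close, in 6; this pair is one of the pairs counted for the class.

If a further pair from the class is to be judged, the difference in free energy can be put equal to the one in electronic energy, a rule that is off by 2.0 kcal/mol or less eight times out of ten; the lower member stays the lower in 63 of 69 pairs that can be ranked; for a single reaction energy the median shift, 0.7 kcal/mol, is not above the 1.5 kcal/mol by which a difference changes; what is measured is the change of the kind of energy, not the error of the harmonic treatment.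

For this pair the rule is off by 1.2 kcal/mol, a miss within the 2.0 kcal/mol that covers eight pairs in ten; the call is too close in electronic energy; in free energy the lower reaction energy belongs to the 4-bromophenyl member.

How often such an estimate holds was counted on some computed cases of the class; for further cases it may hold less often.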